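`FC(F)(F)[C:6]#[N+:7][O-:3].CC/[CH:2]=[CH:1]/[N+](=O)[O-]>>CC[C@H:2]1[C:6](C(F)(F)F)=[N:7][O:3][C@@H:1]1[N+](=O)[O-]`

`FC(F)(F)[C:6]#[N+:7][O-:3].CC(C)/[CH:2]=[CH:1]/[N+](=O)[O-]>>CC(C)[C@@H:2]1[C:6](C(F)(F)F)=[N:7][O:3][C@H:1]1[N+](=O)[O-]`

Each of the two reactions drawn here, read from left to right, is a 1,3-dipolar cycloaddition of a nitrile oxide to an alkene.

Same in both: the nitrile oxide, with C6 triple-bonded to N7 and N7 bonded to O3, a formal plus charge on N7 and a formal minus charge on O3. A trifluoromethyl group sits on C6. Also the same: the alkene core, C1 double-bonded to C2, with a nitro group on C1 and an alkyl group on C2, drawn trans across the double bond. Each of these two carbons carries one hydrogen.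

The bond changes are identical for the ethyl member and the isopropyl member. Two bonds form: C6-C2 and O3-C1. C2-C1 drops to a single bond. C6-N7 is drawn triple on the left and double on the right, and the formal charges on N7 and O3 are gone. As drawn, every atom-to-atom connection on the left is still there on the right.

The one change is the group on C2: an ethyl group in the ethyl member, an isopropyl group in the isopropyl member. It sits directly on a reacting atom, C2, which takes on the new bond C6-C2, and its carbon attached to C2 is a methylene in one case and a branching carbon with two methyl groups in the other.

Each product is a five-membered ring running O3, N7, C6, C2, C1, with a double bond between N7 and C6. The trifluoromethyl group is on C6, the varied group on C2 and the nitro group on C1. C1 and C2 are both stereocentres.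

The two barriers have one kind of zero: the separated molecules; one set of geometries, from B3LYP-D3(BJ)/def2-SVP, serves both levels; no lower barrier is named where the two lie within 1.0 kcal/mol; the numbers compared are electronic energies in the gas phase. At B3LYP/def2-SVP the calculation gives 14.4 kcal/mol for the ethyl member and 14.6 kcal/mol for the isopropyl member; at 0.2 kcal/mol apart the two are too close to call. For the ethyl member the barrier at B3LYP-D3(BJ)/def2-SVP is 7.3 kcal/mol, for the isopropyl member it is 6.2 kcal/mol; between the two lies a gap of 1.1 kcal/mol, the isopropyl member being the lower. From B3LYP/def2-SVP to B3LYP-D3(BJ)/def2-SVP the ethyl member's barrier moves by -7.1 kcal/mol and the isopropyl member's by -8.4 kcal/mol; taken as the isopropyl member's barrier less the ethyl member's, the gap is +0.2 kcal/mol at B3LYP/def2-SVP and -1.1 kcal/mol at B3LYP-D3(BJ)/def2-SVP, a move of 1.3 kcal/mol. For the 781 pairs counted in this class, which 884 reactions make up, barriers move by 7.6 kcal/mol in the median, gaps by 0.5 kcal/mol, each taken without its sign; in eight of ten pairs the gap moves by 1.2 kcal/mol at most; the order that is called at B3LYP/def2-SVP, in 420 pairs, stands at B3LYP-D3(BJ)/def2-SVP in 353, is turned round in 8 and is too close to call in 59; this pair is one of those counted. If a further pair of this class is in question, take the gap at B3LYP/def2-SVP as the estimate of the gap at B3LYP-D3(BJ)/def2-SVP, usually to within 1.2 kcal/mol; a barrier by itself moves by 7.6 kcal/mol in the median, at least twice as far as a gap (0.5 kcal/mol); how true either level is lies outside these numbers. The gap of this pair moves by 1.3 kcal/mol, which lies beyond the 1.2 kcal/mol of eight in ten; and an order that cannot be called at B3LYP/def2-SVP is called at B3LYP-D3(BJ)/def2-SVP: the lower barrier is the isopropyl member's.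

How often such an estimate holds was counted on some computed cases of the class; for further cases it may hold less often.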